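The forecaster in this case had the structures, the bonds that change, the level and the medium to work from. It had no energy, no distance and no bond order from the calculation, so the shape of the saddle point and the height of the climb both had to be inferred from the drawing alone. The reaction as drawn is `[C-:1]#[O+:4].C=[CH:5][C:3](=C)C#N>>C=[CH:5][C:1](=[O:4])[C:3](=C)C#N`. Partner A is `[C-:1]#[O+:4]`, which bears C1 and O4, and partner B is `C=[CH:5][C:3](=C)C#N`, which bears C3 and C5.

In the drawing, a single bond joins C3 and C5 in partner B. C3 also bears the cyano group and a methylene end, and C5 bears a methylene end of its own. On the right of the arrow, C1 stands between these two carbons. Two bonds form, C1-C3 and C1-C5, and one breaks, C3-C5. C1-O4 is drawn as a triple bond on the left and as a carbonyl double bond on the right.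

The forecaster reasoned that a step severing a carbon-carbon sigma bond should cost more than any ordinary cycloaddition. It reasoned, mistakenly, that the cyano group and the methylene on C3 should make that carbon the electrophilic end, whereas a cyano group on an alkene makes the far carbon, here that methylene, the electrophilic one. On that mistaken premise, the lone pair on C1 was expected to engage C3 first and most strongly. C5 should keep its conjugation with its own vinyl group, and the forecaster inferred that C1-C5 would lag. The forecaster pictured a saddle point with C1-C3 close to complete and C1-C5 still long. The sigma bond would have to be largely broken before the product geometry was reached, so the transition state should lie late along the coordinate.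

The geometry comes first. Set beside C1-C3 measuring 1.52 Å at the product end of the path, the optimised saddle point has C1-C3 measuring 1.44 Å at the transition state. The forecast of 1.65 Å for C1-C3 came out 0.21 Å too long. With C1-C5 measuring 1.48 Å at the product end of the path as the reference, the computed structure has C1-C5 measuring 1.91 Å at the transition state. The forecast of 2.05 Å for C1-C5 came out 0.14 Å too long, which counts as a hit. For the bond that breaks, the reactant end of the path has C3-C5 measuring 1.47 Å at the reactant end of the path, and the saddle point has C3-C5 measuring 1.76 Å at the transition state.

Electronic measures come next, and by bond order is meant the Wiberg bond order in the IAO basis, by charge the IAO charge, at B3LYP-D3(BJ)/def2-SVP. The two forming bonds stand at a bond order of 1.03 for C1-C3 at the transition state and a bond order of 0.41 for C1-C5. The bond that breaks stands at a bond order of 0.55 for C3-C5, and the carbon-oxygen bond at a bond order of 2.06 for C1-O4. Measured along the way to the product, C1-C3 has covered 107% of the way to its product bond order, while C1-C5 has covered 39% of the way to its product bond order. C3-C5 has covered 49% of the way to its product bond order. Over the whole set, the three forming and breaking bonds have made 65% of their change in bond order on average. The blind forecast that the transition state would be late holds: this is a late transition state.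

The sequence of events belongs to the same question. Along the path the bonds change in one stage, and along the path C1-C5 lags behind C1-C3. The saddle point has a synchronicity of 0.68 at the transition state.

The height of the climb remains. Here energies are given in electronic energy at M06-2X/def2-TZVP//B3LYP-D3(BJ)/def2-SVP in the gas phase, unless something else is named, and a barrier is counted from the separated molecules. With the saddle point and the minima on both sides kept as optimised at B3LYP-D3(BJ)/def2-SVP, the barrier in electronic energy above the separated molecules in the gas phase comes to 89.8 kcal/mol at B3LYP-D3(BJ)/def2-SVP, 98.7 kcal/mol at ωB97M-V/def2-TZVP and 97.4 kcal/mol at M06-2X/def2-TZVP. The blind forecast of 65.0 kcal/mol for the barrier in electronic energy above the separated molecules at M06-2X/def2-TZVP//B3LYP-D3(BJ)/def2-SVP in the gas phase came out 32.4 kcal/mol too low.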